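`c1coc([C:6]([CH:1]=[CH2:2])=[O:4])c1.C1C[CH:5]=[CH:3]O1>>c1coc([C:6]2=[CH:1][CH2:2][C@@H:3]3OCC[C@@H:5]3[O:4]2)c1`

`C=C[C:6]([CH:1]=[CH2:2])=[O:4].C1C[CH:5]=[CH:3]O1>>C=C[C:6]1=[CH:1][CH2:2][C@H:3]2OCC[C@H:5]2[O:4]1`

One class holds both reactions shown: taken from left to right as drawn, either one is a hetero-Diels-Alder reaction of a heterodiene with an alkene.

Both reactions have the same partner on the left: a five-membered ring with one oxygen, whose double bond is C3-C5, with C3 attached to the ring oxygen. The other molecule on the left is in both cases a ketone: carbonyl carbon C6 with its oxygen O4, and on C6 a vinyl unit, with C1 attached to C6 and C2 at the end. In the 2-furyl member the second substituent on C6 is a 2-furyl group; in the vinyl member it is a second vinyl group. On the right each member has one molecule with two rings fused at C3-C5: the five-membered ring from the partner and a new six-membered ring of O4, C6, C1, C2, C3 and C5. Two bonds form in both reactions, C2-C3 and O4-C5. C2-C1, C6-O4 and C3-C5 each drop to a single bond, and C1-C6 rises to a double bond. The one group that is changed, 2-furyl in one member and vinyl in the other, sits directly on C6 on both sides, an atom whose bonds change: on the left C6 is the carbonyl carbon, on the right a ring atom with its double bond to C1 and its single bond to O4.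

The four reaction energies are electronic energies, computed at B3LYP-D3(BJ)/def2-SVP; lower means more negative or less positive, and a lower member is named only where the two differ by more than 1.0 kcal/mol; in the solvent model no structure is relaxed again: reactants and products stand as optimised in the gas phase; one definition serves both members: right-hand side less left-hand side, taken between the separate, relaxed molecules of the two sides.

The 2-furyl member has a reaction energy of -29.7 kcal/mol in the gas phase, the vinyl member one of -33.0 kcal/mol, so that the vinyl member lies 3.3 kcal/mol lower.

The 2-furyl member's reaction energy in a conductor-like polarizable continuum model of toluene amounts to -28.5 kcal/mol, the vinyl member's to -31.7 kcal/mol: a difference of 3.2 kcal/mol, and the vinyl member lies lower.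

On paper, the vinyl member's reaction forwards and the 2-furyl member's backwards add up to an exchange, whose energy is the vinyl member's reaction energy less the 2-furyl member's.

As the medium changes, the 2-furyl member's reaction energy shifts by +1.2 kcal/mol, the vinyl member's by +1.3 kcal/mol: the difference goes from -3.3 kcal/mol to -3.2 kcal/mol, a change of 0.1 kcal/mol.

For this class the count runs over 112 pairs, which draw on 141 reactions: the median shift of a reaction energy is 1.4 kcal/mol in size, the median change of a difference 0.3 kcal/mol; eight in ten differences change by 0.7 kcal/mol or less; ranking is possible in the gas phase for 76 pairs: in the conductor-like model of toluene the ranking comes out the same in 74, opposite in none, too close to call in 2; that count includes this pair.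

For one more pair from the class, take the difference in the conductor-like model of toluene to be its value in the gas phase: within 0.7 kcal/mol of that value eight times out of ten; in 74 of the 76 ranked pairs the lower member stays the same; single reaction energies are shifted at least twice as much, 1.4 kcal/mol against 0.3 kcal/mol in the median; agreement between the two settings is counted; the accuracy of the continuum model is a separate matter.

The rule, applied to this pair, misses by 0.1 kcal/mol, within the 0.7 kcal/mol allowed; in the gas phase as in the conductor-like model of toluene, the lower reaction energy belongs to the vinyl member.

How often such an estimate holds was counted on some computed cases of the class; for further cases it may hold less often.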